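How high is the barrier for this double hydrogen transfer? We turn to the drawing and read it slowly, one partner at a time:

`O=C1C[C@H]([C@H]2CCCC[C:1]2=[O:2])C(=O)N1c1ccc(Br)cc1.[RuH:4]<-1<-2<-3<-4<-5<-6([O]CC[NH:3]6C)<-[c]6([cH]1[cH]2[c]3(C)[cH]4[cH]56)C(C)C>>O=C1C[C@H]([C@H]2CCCC[C@H:1]2[OH:2])C(=O)N1c1ccc(Br)cc1.[Ru:4]<-1<-2<-3<-4<-56([O]CC[N:3]6C)<-[cH]6[c]1([cH]5[cH]4[c]3([cH]62)C(C)C)C`

The step is the reduction of a carbonyl group by a ruthenium hydride and the amine bound beside it. We take the organic partner first: C1 and O2 are the carbonyl of a cyclohexanone ring, and the next ring carbon bears a succinimide with a bromophenyl group on its nitrogen. OrbMol v2 (a neural network potential) provided both energies and geometries. Arrows mark atoms through which ligands lend electrons to the metal, and arrows from neighbouring carbons stand for one side-on hold. Now we ask what sits on the metal. The ligands of Ru4 at the start include cymene and an amino alkoxide. Ru4 carries H4, and N3, bonded to Ru4, carries H3 and a methyl group. In the drawing C1-H4 and O2-H3 form while Ru4-H4 and N3-H3 break. At the start and at the end the two drawn molecules make up a single complex.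

The forecaster saw the structures, the type of step, the method and a remark on the start, and no number. The forecaster judged that the electron-rich, alkyl-substituted arene and the lone pairs of the alkoxide arm together made the hydride H4 strongly nucleophilic. It reasoned that H3 on N3 was acidic enough to hold the ketone by a hydrogen bond to O2 in the starting minimum, which lowered the reference energy and added somewhat to the barrier. It expected a concerted but asynchronous transfer through a cyclic arrangement, with the ketone held away from the metal, the hydride leading toward C1, and the proton following almost without cost once charge had built up on O2. It judged C1 less electrophilic and more crowded than an aldehyde carbon, given its branched neighbour with the bulky imide, although the electron-withdrawing imide helped slightly and the torsional change in the ring stayed modest. It reasoned that reducing an alkyl ketone was roughly thermoneutral, perhaps slightly uphill in the gas phase once the hydrogen bond was lost, and it placed the saddle point central to slightly late. It expected a hydride well along its way yet clearly unfinished on C1, a stretched hold on the metal, and a low barrier, as these bifunctional transfers needed little electronic energy.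

Now we turn to the calculation and write up the energies first. OrbMol v2 was fitted to ωB97M-V/def2-TZVPD; a small network taught at this level on similar steps corrected the electronic energies. We read every energy against one zero. The measure is gas-phase electronic energy, from the first minimum. On this scale the step climbs to a saddle point 15.4 kcal/mol above the start. Just one starting conformer and arrangement of the partners was followed. End minus start is -0.5 kcal/mol, too little to call one the lower. For the barrier the forecast stood at 9.0 kcal/mol, 6.4 kcal/mol too low. Zero-point energy is missing from the electronic energies, while a hydrogen moves in this step.

Then the lengths go up on the board. Bond lengths at the start and the end are left out, as too few were checked. Where is the hydride at the top of the climb? At the transition state the hydride lies nearer to carbon than to the metal but still bridges both, and the proton is on the move. C1-H4 is 1.19 Å in the transition state; the guess for C1-H4 at the saddle, 1.55 Å, proved 0.36 Å too long. At the transition state Ru4-H4 is 2.12 Å; for Ru4-H4 at the saddle point the forecast came to 1.74 Å, 0.38 Å too short. And where is the proton? N3-H3 comes to 1.10 Å in the transition structure, and O2-H3 is 1.54 Å at the transition state. We add the carbonyl and the metal's hold on nitrogen. O2-C1 reads 1.34 Å at the saddle point, and at the saddle point Ru4-N3 is 2.13 Å. Last come the two angles at the moving hydrogens. The angle Ru4-H4-C1 measures 140° at the saddle point, and at the saddle point the angle N3-H3-O2 comes to 167°. One item stays on the board for the next session. The path runs through to the alcohol, and it is less sure that no ion pair, with the hydride alone moved, lies on the way behind a saddle point of its own.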